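`O=[C:8]([N:9]=[N+:6]=[N-:7])[c:4]1cccc(-c2cccnc2)c1`

C4-N9 forms, C4-C8 breaks and N9-N6 breaks in the reaction as drawn: `O=[C:8]([N:9]=[N+:6]=[N-:7])[c:4]1cccc(-c2cccnc2)c1>>[N:7]#[N:6].O=[C:8]=[N:9][c:4]1cccc(-c2cccnc2)c1`. As drawn, from left to right, this step is a Curtius rearrangement. The left side holds one molecule, the acyl azide `[N-]=[N+]=NC(=O)c1cccc(-c2cccnc2)c1`, and the right side holds two, dinitrogen `N#N` and the isocyanate `O=C=Nc1cccc(-c2cccnc2)c1`.

In the acyl azide, C8 is a carbonyl carbon with three partners: the oxygen, joined by a double bond; C4, a carbon of a benzene ring; and N9, the azide nitrogen that is bonded to carbon. The azide chain runs from N9 through N6 to N7, with double bonds drawn along it, a formal positive charge on N6 and a formal negative charge on N7.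

In the products, N6 and N7 make up dinitrogen and keep no bond to the rest of the molecule. N6-N7 rises to a triple bond. The isocyanate keeps N9 and C8 joined, and C8-N9 rises to a double bond. C8 holds its oxygen by a double bond on both sides of the equation, and it is bonded to N9 alone on the right. C4 changes partner: on the left it is bonded to C8, on the right to N9. Neither product carries a formal charge.

The benzene ring has six carbons and two substituents, which stand in a meta relation. C4 bears the reacting group, and each of its two ring neighbours carries a hydrogen. One of those neighbours is also bonded to the ring carbon that bears the second substituent, a pyridine ring of five carbons and one nitrogen. The linking carbon of the pyridine ring is separated from the pyridine nitrogen by one ring carbon. The benzene ring, the pyridine ring and the bond between them stay intact from left to right, and no other group stands on either ring.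

How far a bond has come means the share that it has made of its change in Wiberg bond order between the path's two ends; energies are electronic, at B3LYP-D3(BJ)/def2-SVP, in the gas phase, counted from the minimum at the reactant end of the path. 41.0 kcal/mol up to the saddle point, -46.5 kcal/mol from end to end of the path. At the saddle point C4-N9 measures 2.12 Å (bond order 0.18), C4-C8 measures 1.56 Å (bond order 0.80) and N9-N6 measures 1.76 Å (bond order 0.52). There the three forming and breaking bonds have come 34% of their way on the mean; in its class, 165 steps computed alike, the median is 35% and eight of ten lie between 33% and 36%: this step lies at the lower edge of that span, within a point of its end. These steps split at their median reaction energy, -47.7 kcal/mol: the more downhill half has its saddle points at a median of 35%, the other half at 35%: within a point of each other: in this class the two halves do not part; this step is of the less downhill half. Its class beside two others computed alike, in the order of their median reaction energies; each gives that median and the median of how far the bonds have come at the saddle points: this step's own class, 165 steps: -47.7 kcal/mol, 35%; 32 steps of the kind a cycloreversion of a primary ozonide to a carbonyl oxide and a carbonyl compound: -10.1 kcal/mol, 54%; 49 steps of the kind a loss of carbon monoxide from a pyrrole-2,3-dione to an imidoylketene: +39.7 kcal/mol, 75%. In this step's class the bonds have come within 2 points of the class's median in eight of ten or more of the steps: so much to allow for on a next step of the class. On the same geometries the more reliable ωB97M-V/def2-TZVP gives this step a barrier of 31.8 kcal/mol and a reaction energy of -54.7 kcal/mol. At ωB97M-V/def2-TZVP the median reaction energy for this step's class would be about -56 kcal/mol in place of -47.7 kcal/mol. At ωB97M-V/def2-TZVP the median reaction energy for the loss of carbon monoxide from a pyrrole-2,3-dione to an imidoylketene would be about +31 kcal/mol in place of +39.7 kcal/mol.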